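The case opens with the substrate `CS[C:3](=[S:6])[O:8][c:7]1cccc(C2CC2)c1`. C3 carries three groups: a methylthio group, the doubly bonded sulfur S6, and the oxygen O8. O8 links C3 to C7, a carbon of a benzene ring, and that ring bears a cyclopropyl group meta to C7. The reacting aryl carbon therefore stands one atom from C3 and three bonds from S6 in the drawing.

The step as drawn is `CS[C:3](=[S:6])[O:8][c:7]1cccc(C2CC2)c1>>CS[C:3]([S:6][c:7]1cccc(C2CC2)c1)=[O:8]`. As drawn, from left to right, this step is a 1,3 shift of an aryl group from oxygen to sulfur in O-aryl thiono compounds. C7-S6 forms and C7-O8 breaks. In the drawing, O8-C3 rises to a double bond and C3-S6 drops to a single bond. The methylthio group stays on C3 on both sides, and the cyclopropyl group stays on the ring.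

The saddle point and the minima on both sides were optimised at B3LYP-D3(BJ)/def2-SVP in the gas phase. Every other level discussed here is a single point on those structures. Two questions are open. How high is the barrier at the level that located the saddle point? And how far from that value does the number stand at each of the other levels?

Unless the sentence names something else, read every energy as electronic energy at B3LYP-D3(BJ)/def2-SVP in the gas phase and every barrier as measured from the reactant at its lowest located minimum. For the level of the geometry, the calculation gives a barrier of 40.5 kcal/mol in electronic energy above the reactant at its lowest located minimum at B3LYP-D3(BJ)/def2-SVP in the gas phase. Beside it stands a reaction energy of -13.6 kcal/mol in electronic energy between the reactant and the product, each at its lowest located minimum at B3LYP-D3(BJ)/def2-SVP in the gas phase.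

A level with another basis set comes next, and its single point yields a barrier of 40.0 kcal/mol in electronic energy above the reactant at its lowest located minimum at B3LYP/6-31G(d)//B3LYP-D3(BJ)/def2-SVP in the gas phase. The companion value for the overall step is a reaction energy of -12.6 kcal/mol in electronic energy between the reactant and the product, each at its lowest located minimum at B3LYP/6-31G(d)//B3LYP-D3(BJ)/def2-SVP in the gas phase. Set against B3LYP-D3(BJ)/def2-SVP, B3LYP/6-31G(d)//B3LYP-D3(BJ)/def2-SVP moves the barrier, counted from the reactant at its lowest located minimum, by 0.5 kcal/mol: the two values count as about the same; both barriers are in electronic energy in the gas phase.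

Two levels remain, each with the basis set of the geometry's level and another functional. The first of these has a barrier of 41.6 kcal/mol in electronic energy above the reactant at its lowest located minimum at PBE0-D3(BJ)/def2-SVP//B3LYP-D3(BJ)/def2-SVP in the gas phase. For the overall step it has a reaction energy of -13.8 kcal/mol in electronic energy between the reactant and the product, each at its lowest located minimum at PBE0-D3(BJ)/def2-SVP//B3LYP-D3(BJ)/def2-SVP in the gas phase.

The second of these has a barrier of 44.8 kcal/mol in electronic energy above the reactant at its lowest located minimum at ωB97X-D/def2-SVP//B3LYP-D3(BJ)/def2-SVP in the gas phase. Its value for the overall step is a reaction energy of -13.2 kcal/mol in electronic energy between the reactant and the product, each at its lowest located minimum at ωB97X-D/def2-SVP//B3LYP-D3(BJ)/def2-SVP in the gas phase. Set against B3LYP-D3(BJ)/def2-SVP, ωB97X-D/def2-SVP//B3LYP-D3(BJ)/def2-SVP raises the barrier, counted from the reactant at its lowest located minimum, by 4.3 kcal/mol; both barriers are in electronic energy in the gas phase.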